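`[Rh+2:5]<-1<-2<-3<-4([O:3]C(=[O:4])C(C)(C)C)(<-[cH]5[cH]4[cH-]1[cH]2[cH]35)<-[n:2]1c(-c2[cH:6]cc(Br)s2)ccc2C(=O)C(CO)(CCc21)CO`

Across this step Rh5 keeps its carbon ring, the pyridine nitrogen N2 and the oxygen O3, and the bromothiophene stays joined to the pyridine, whose fused ring carries the ketone and the paired hydroxymethyl arms. The change is confined to the thiophene carbon, the metal and the carboxylate group: `[Rh+2:5]<-1<-2<-3<-4([O:3]C(=[O:4])C(C)(C)C)(<-[cH]5[cH]4[cH-]1[cH]2[cH]35)<-[n:2]1c(-c2[cH:6]cc(Br)s2)ccc2C(=O)C(CO)(CCc21)CO>>[Rh+2:5]<-1<-2<-3<-4<-5(<-[cH-]6[cH]1[cH]2[cH]3[cH]46)([c:6]1cc(Br)sc1-c1ccc2c([n:2]15)CCC(C2=O)(CO)CO)<-[O:3]=C([OH:4])C(C)(C)C`. The step is a carbon-hydrogen cleavage at rhodium in which a bound carboxylate takes the hydrogen. As drawn, Rh5-C6 and H6-O4 form, and C6-H6 breaks. Energies and structures are those of OrbMol v2, which is a neural network potential. The ligands of Rh5 at the start include cyclopentadienyl and pivalate. At the start C6 is within reach of Rh5, a contact that is not drawn. O4 stands at the carboxylate carbon with no bond to the metal, and the same carbon joins O3 to the tertiary butyl group. This is one step of the cycle, from a complex taken as already formed. The end holds a new ring of Rh5, N2, C6 and the carbons between them, while the carboxylate has become a neutral acid attached through O3, now its carbonyl oxygen.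

The forecaster, given the drawing, the kind of step and a note on the starting form, and no number, took the start to be well advanced along the path. Opening the chelate and bringing the ring to the metal counted as already paid, which left the barrier only the proton shift from C6 to O4. It judged pivalate a fairly strong base with a well-oriented free oxygen, found the hydrogen somewhat acidic, and saw the unsubstituted cyclopentadienyl leaving the metal more electrophilic and less crowded than a permethylated ring, all pointing to a modest barrier. For the product it weighed the strong metal-carbon bond in the new metal-bearing ring against an acid that donates more weakly than the carboxylate and some strain in the twisted biaryl chelate, and settled on moderate exothermicity. It pictured the saddle as fairly central but metal-assisted, with the bond from Rh5 to C6 almost formed and the hydrogen stretched away yet still a little nearer carbon than O4.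

OrbMol v2 was fitted to ωB97M-V/def2-TZVPD, and a small network trained at this level on similar steps corrected its electronic energies. The system is a singly charged cation, treated without a counterion. The scale is gas-phase electronic energy, from the first minimum. The computation gives a climb of 8.0 kcal/mol to the saddle point. A single starting conformer underlies the barrier. The barrier starts from the form with a free carboxylate arm, not from the chelate. For the barrier the guess came to 8.5 kcal/mol, 0.5 kcal/mol too high. The end lies 11.7 kcal/mol below the start, which leaves a barrier of 19.7 kcal/mol for the way back. For the end minus the start the forecast stood at -5.0 kcal/mol, 6.7 kcal/mol too high. Zero-point energy is missing from the electronic energies, and a hydrogen moves in this step.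

The geometry follows the transfer atom by atom. At the outset C6-H6 is 1.08 Å, at the top 1.28 Å, and H6-O4 is 1.37 Å at the top and 0.98 Å at the finish. Rh5-C6 goes from 2.46 Å at the outset to 2.19 Å at the top and to 2.02 Å at the finish. The atoms that remain on the metal come next. Rh5-N2 reads 2.11 Å at the top, against 2.09 Å at the outset and 2.11 Å at the finish. At the outset Rh5-O3 is 2.03 Å, at the top 2.06 Å, at the finish 2.13 Å. The angle N2-Rh5-C6 is 79° at the top and 79° at the finish. At the top the angle O3-Rh5-C6 comes to 98°, and the angle C6-H6-O4 measures 171° at the top. The forecast made two geometric calls at this point on the path. The guess for Rh5-C6 in the transition structure, 2.16 Å, was 0.03 Å too short, and the guess for C6-H6 in the transition structure, 1.36 Å, proved 0.08 Å too long.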